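`C[CH:2]([CH:5]=[O:4])[CH:8](NN)[OH:9]`

Ring of six reacting atoms at the saddle point, in order H9, O9, C8, C2, C5 and O4, for this step: `C[CH:2]([CH:5]=[O:4])[CH:8](NN)[OH:9]>>C/[CH:2]=[CH:5]\[OH:4].NN[CH:8]=[O:9]`. In this step, as in every member of its class, a hydrogen-oxygen bond forms, a carbon-carbon bond breaks, a hydrogen-oxygen bond breaks, a carbon-carbon single bond becomes a double bond, a carbon-oxygen single bond becomes a double bond and a carbon-oxygen double bond becomes a single bond; the members are steps that start from one molecule, all from two public data sets and recomputed here. The class takes in which changing bonds share an atom and leaves out all else in a structure; in size the members go up to 10 non-hydrogen atoms. The reactant `C[CH:2]([CH:5]=[O:4])[CH:8]([OH:9])NN` is an aldehyde with a branched chain. Its carbonyl carbon C5 carries one hydrogen and the double bond to O4. C2 stands between C5 and C8 and bears a methyl group and one hydrogen. C8 carries two heteroatoms: the hydroxyl oxygen O9, with its hydrogen H9, and the inner nitrogen of a hydrazinyl group. One hydrogen completes C8. H9 changes partner between the two oxygens: H9-O9 breaks and O4-H9 forms. C2-C8 breaks, which parts the molecule in two. On one side, C5-C2 rises to a double bond and C5-O4 drops to a single bond, giving the enol `C/[CH:2]=[CH:5]\[OH:4]`, with the former H9 now on O4 and the methyl group on the new double bond at C2. On the other side, C8-O9 rises to a double bond, giving the hydrazide `NN[CH:8]=[O:9]`, where C8 is a formyl carbon bearing its hydrogen and the hydrazinyl group. One level throughout, B3LYP-D3(BJ)/def2-SVP, gas phase, geometries and harmonic frequencies included; in this class one molecule passes through the saddle point; each barrier is taken from the minimum at the reactant end of the path. Zero-point energy is what a molecule's vibrations keep at absolute zero; a barrier takes in its change from starting point to saddle point. For this step the calculation gives 17.9 kcal/mol in electronic energy and 14.6 kcal/mol with zero-point energy: its correction is -3.3 kcal/mol. Four in five of 31 counted steps of the class show a correction from -4.4 kcal/mol to -2.2 kcal/mol, median -3.7 kcal/mol; this step's correction lies inside that range. For a further step of the class: its electronic barrier less 3.7 kcal/mol, margin 1.5 kcal/mol: enough in at least four of five counted steps. What the median correction gives here, 14.2 kcal/mol, misses the computed 14.6 kcal/mol by 0.4 kcal/mol: inside the margin.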